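`C1CC1[NH2+:9][BH3-:5].C/[CH:6]=[N:4]/C`

A cyclopropyl ring sits on N9 of the amine borane, and the imine carries a methyl group on C6 and another on N4: `C1CC1[NH2+:9][BH3-:5].C/[CH:6]=[N:4]/C>>C1CC1[NH:9][BH2:5].C[CH2:6][NH:4]C`. The step drawn here, read from left to right, is a transfer of two hydrogens from an amine borane to an imine. On the left, N9 also bears H9 and B5 and has a formal plus charge, while B5 bears three hydrogens, H5 among them, and has a formal minus charge. C6 of the imine bears one hydrogen and is double-bonded to N4, which has no hydrogen. On the right stand an aminoborane and ethylmethylamine, both without formal charges. In the aminoborane, N9 bears one hydrogen and B5 bears two. Two bonds are new on the product side: H9-N4 forms, and H5-C6 forms. Two are gone: H9-N9 breaks, and B5-H5 breaks. C6-N4 drops to a single bond, and C6 now belongs to the ethyl group on N4.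

The comparison is of electronic energies in the gas phase; the geometries come from B3LYP-D3(BJ)/def2-SVP and stay the same at both levels; a reaction energy is the difference between the separate, relaxed molecules of the two sides. At M06-2X/def2-TZVP this step's reaction energy is -26.8 kcal/mol; at ωB97M-V/def2-TZVP it is -25.8 kcal/mol; that is a shift of +1.0 kcal/mol. Within the class, over 127 counted steps, the median shift is +1.2 kcal/mol, with eight of ten between +0.8 kcal/mol and +1.6 kcal/mol; this step is among those counted and lies inside that span. On a further step of the class, the estimate of the reaction energy at ωB97M-V/def2-TZVP is the value at M06-2X/def2-TZVP plus 1.2 kcal/mol, usually to within 0.4 kcal/mol, as far as that span reaches from the median; it is the shift's spread that the margin measures: how near either level comes to the true value is another matter. Applied to this step, the rule turns -26.8 kcal/mol into -25.6 kcal/mol (plus 1.2 kcal/mol), where ωB97M-V/def2-TZVP gives -25.8 kcal/mol, a gap of 0.2 kcal/mol, inside the margin.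

How often such an estimate holds was counted on some computed cases of the class; for further cases it may hold less often.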